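`CC(C)(C)[C@H:2]1[CH2:6][CH2:3][C:8]1=O`

On the ring at the left, a tert-butyl group sits on C2 and the carbonyl oxygen sits on C8, the ring carbon bonded to C2. The step as drawn is `CC(C)(C)[C@H:2]1[CH2:6][CH2:3][C:8]1=O>>CC(C)(C)[CH:2]=[CH2:6].O=[C:8]=[CH2:3]`.

The step drawn here, read from left to right, is a [2+2] cycloreversion of a cyclobutanone to a ketene and an alkene.

The left side is one molecule, the ketone, and the right side is two: the alkene that carries the tert-butyl group, and the ketene. C2 also holds one hydrogen and is a stereocentre as drawn. C3 and C6 are methylene carbons, bonded to each other in the ring. Two bonds break: C3-C6 and C2-C8. The product side joins no new pair of atoms. What is new there is a pair of double bonds between atoms already bonded: C2-C6 rises to a double bond in the alkene, and C3-C8 rises to a double bond in the ketene. C8 ends up with two double bonds, one to oxygen and one to C3. C2 is no longer a stereocentre in the alkene, where it bears the tert-butyl group and one hydrogen, and C6 is the methylene end.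

The level is B3LYP-D3(BJ)/def2-SVP in the gas phase, for geometries and harmonic frequencies too; in this class one molecule becomes two; a reaction energy here is the product side's energy less the reactant side's, taken between the separate, relaxed molecules of the two sides. The electronic reaction energy of this step, 28.9 kcal/mol, becomes 24.0 kcal/mol with zero-point energy: the correction amounts to -4.9 kcal/mol. The correction is a change in zero-point energy, the energy that every vibration keeps even at absolute zero: where one molecule splits, some of its vibrations turn into translation and rotation of the two parts, which takes from the product side's zero-point energy. Over all 8,144 computed steps in which one molecule becomes two, whatever their class, none larger than 24 non-hydrogen atoms, the middle one of the corrections is -3.8 kcal/mol; four in five stay between -5.0 kcal/mol and -2.4 kcal/mol; for any such step of a class not counted here: take 3.8 kcal/mol off its electronic reaction energy; margin 1.4 kcal/mol. Within the class, over 53 counted steps, the correction has its median at -4.6 kcal/mol; -5.0 kcal/mol to -4.4 kcal/mol holds four of five; the step told here stands inside that range. To estimate the reaction energy with zero-point energy of a further step of this class, take 4.6 kcal/mol off its electronic reaction energy and allow 0.4 kcal/mol, that range's farthest reach from its median; both margins are on the correction between the two kinds of energy, neither on the level's own error. On this step, by the count of molecules alone, 28.9 kcal/mol less 3.8 kcal/mol gives 25.1 kcal/mol, 1.1 kcal/mol from the computed 24.0 kcal/mol: inside the count's margin of 1.4 kcal/mol. The class's rule, worked likewise: 28.9 kcal/mol less 4.6 kcal/mol gives 24.3 kcal/mol, 0.3 kcal/mol from the computed 24.0 kcal/mol, inside the class's margin of 0.4 kcal/mol; on this step the class's rule is the closer of the two.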